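Which bonds have to be made and broken in `C/[CH:9]=[CH:7]/[CH:5]=[CH2:2].O=C/[CH:6]=[CH:3]/Cl>>C[C@H:9]1[CH:7]=[CH:5][CH2:2][C@@H:6](C=O)[C@@H:3]1Cl`, and how high is the barrier of this step?

The step drawn here, read from left to right, is a Diels-Alder reaction.

Two new bonds have to be made: C2-C6 forms, joining the two molecules at one end, and C9-C3 forms, joining them at the other. The drawn double bonds change as well: C6-C3 drops to a single bond, C2-C5 drops to a single bond, and C7-C9 drops to a single bond, while C5-C7 rises to a double bond. The diene `C/[CH:9]=[CH:7]/[CH:5]=[CH2:2]` is a chain of four carbons, C2, C5, C7 and C9, with a methylene end at C2 and a methyl group on C9. The dienophile `O=C/[CH:6]=[CH:3]/Cl` has the formyl group on C6 and chlorine on C3. New in the product `C[C@H:9]1[CH:7]=[CH:5][CH2:2][C@@H:6](C=O)[C@@H:3]1Cl` is a ring of six carbons, in which C6 bears the formyl group, C3 bears the chlorine and C9 bears the methyl group. At the saddle point the reacting atoms form a ring of six atoms; its shape is endo, with formyl as the reference group, and s-cis.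

The two barriers told here count from the separated molecules; in this class two molecules meet at the saddle point; all at B3LYP-D3(BJ)/def2-SVP in the gas phase, the geometries and harmonic frequencies too. The zero-point energy is the vibrational energy left at absolute zero; the saddle point's share less the starting point's is added to the electronic barrier. +2.1 kcal/mol: that is the correction of this step, whose barrier is 10.3 kcal/mol in electronic energy and 12.4 kcal/mol with zero-point energy. Among 3,922 steps of this class the correction runs from +1.3 kcal/mol to +2.1 kcal/mol in four cases of five, with +1.7 kcal/mol as its median; the step told here lies at the upper end of that range. Adding 1.7 kcal/mol to the electronic barrier of each of these steps gave the one with zero-point energy to within 0.4 kcal/mol in at least four cases in five: the margin to keep. Here: 10.3 kcal/mol plus 1.7 kcal/mol makes 12.0 kcal/mol, against 12.4 kcal/mol computed: 0.4 kcal/mol apart, inside the margin.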